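Question: which bonds change between the two molecules of this step, and how high is its barrier?

In `COC(=O)[N-:5]/[N+:3](C)=[N:7]/C.CC(=O)O[CH:6]=[CH2:2]>>COC(=O)[N:5]1[N:3](C)[N:7](C)[CH2:2][C@@H:6]1OC(C)=O`, N5 carries the methoxycarbonyl group and the formal negative charge of `C/[N:7]=[N+:3](\C)[N-:5]C(=O)OC`. Its neighbour N3, the middle atom of the chain of three nitrogens, carries a methyl group and the formal positive charge. N7, at the other end of the chain, carries a methyl group and is joined to N3 by a double bond. In `[CH2:2]=[CH:6]OC(C)=O`, C6 carries the acetoxy group through its oxygen, along with one hydrogen. C2 is the methylene end of the alkene, joined to C6 by a double bond.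

As drawn, from left to right, this step is a 1,3-dipolar cycloaddition of an azimine to an alkene.

The two ends of the nitrogen chain bind the two alkene carbons, N7 at C2 and N5 at C6. N7-C2 forms as a new bond, and N5-C6 forms as a new bond. N7-N3 drops to a single bond, and C2-C6 drops to a single bond. The product `COC(=O)[N:5]1[C@@H:6](OC(C)=O)[CH2:2][N:7](C)[N:3]1C` is a neutral molecule with a new five-membered ring of N5, N3, N7, C2 and C6, and the formal charges of the chain are gone. C2 is now a ring methylene, and C6 bears the acetoxy group and one hydrogen at a stereocentre, as drawn.

The two barriers are taken from the separated molecules; one level serves throughout, B3LYP-D3(BJ)/def2-SVP in the gas phase, for geometries and harmonic frequencies too; in this class two molecules meet at the saddle point. A barrier with zero-point energy is the electronic barrier plus the change in the energy that vibrations retain at absolute zero. A correction of +1.3 kcal/mol leads from this step's barrier of 3.9 kcal/mol in electronic energy to 5.2 kcal/mol with zero-point energy. Over 198 counted steps of the class: a median correction of +1.6 kcal/mol, +1.2 kcal/mol to +2.0 kcal/mol for four in five; this step's correction lies inside that range. With only the electronic barrier of a further step in hand: add 1.6 kcal/mol, keep 0.4 kcal/mol as margin; at least four of five counted steps lay inside. Tried on this step: 3.9 kcal/mol and 1.6 kcal/mol add up to 5.5 kcal/mol; the calculation gives 5.2 kcal/mol: 0.3 kcal/mol off, inside the margin. On the same geometries the more reliable ωB97M-V/def2-TZVP gives this step an electronic barrier of 11.3 kcal/mol.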